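`COc1ccccc1[C:7]#[N+:6][O-:3].C1[CH:4]=[CH:2]1`

The ring to hold on to: five atoms, C7, N6, O3, C2 and C4, make up the ring of reacting atoms at the transition state, and every bond change of this step lies inside it. The reaction as drawn: `COc1ccccc1[C:7]#[N+:6][O-:3].C1[CH:4]=[CH:2]1>>COc1ccccc1[C:7]1=[N:6][O:3][C@@H:2]2C[C@H:4]12`.

On the left stands `COc1ccccc1[C:7]#[N+:6][O-:3]`, a nitrile oxide. C7 is bonded to a benzene ring, and the methoxy group stands on the ring carbon next to the one carrying C7. C7 is triply bonded to N6, N6 carries a formal plus charge, and O3, singly bonded to N6, carries a formal minus charge. Note the shape of that chain: C7 at one end, N6 in the middle, O3 at the other end.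

The partner is `[CH:2]1=[CH:4]C1`, a cyclopropene: a three-membered ring with one double bond, C4-C2, and one methylene carbon. Each of C4 and C2 bears one hydrogen and is bonded to that methylene carbon.

Now count the ends. The chain offers C7 and O3, the alkene offers C4 and C2, and joining them in pairs closes a new ring. The drawn product, `COc1ccccc1[C:7]1=[N:6][O:3][C@@H:2]2C[C@H:4]12`, has C7 bonded to C4 and O3 bonded to C2, so two bonds form: C7-C4 and O3-C2. C4-C2 drops to a single bond and remains in the three-membered ring. C7-N6 is a triple bond on the left and a double bond on the right. N6-O3 is drawn single on both sides, and the formal charges on N6 and O3 are absent from the product as drawn.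

The product has two rings sharing C4-C2: a five-membered ring of C7, N6, O3, C2 and C4, and the three-membered ring with its methylene carbon. That methylene carbon takes no new bond. The benzene ring and its methoxy group are untouched.

Energies are electronic, at B3LYP-D3(BJ)/def2-SVP; the barrier is counted from the complex of the two partners; each number in a solvent rests on single points at the gas-phase geometries and is set against the gas phase; 0.5 kcal/mol or less counts as about the same. The calculation gives a barrier of 10.7 kcal/mol in the gas phase. With the conductor-like model, acetonitrile raises the barrier by 0.6 kcal/mol; toluene raises it by 0.3 kcal/mol: the second counts as about the same as in the gas phase. With SMD, acetonitrile raises the barrier by 0.6 kcal/mol; toluene raises it by 0.7 kcal/mol. Which of the two continuum models is used, the conductor-like one or SMD, moves the barrier by no more than 0.5 kcal/mol for either solvent. Charges are IAO charges. The labelled atoms are C7, the carbon of the nitrile oxide, N6 and O3, its nitrogen and oxygen, and C4 and C2, the two alkene carbons of the cyclopropene: at them C7-C4 and O3-C2 form, C4-C2 drops to a single bond, and C7-N6 goes from triple to double as drawn. The labelled atoms bear about as much charge, whatever its sign, at the transition state as at the reactant end of the path. Of every 100 steps computed alike whose labelled atoms bear about as much charge, signs aside, at the transition state, acetonitrile in the conductor-like model lowers the barrier in 51, leaves it about the same in 33 and raises it in 16: this step is one of the 16 with the higher barrier; in SMD acetonitrile raises this step's barrier.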